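I read the groups off the drawing: `Clc1ccccc1[N:5]=[N+:3]=[N-:9].N#C[C:8](C#N)=[CH2:6]>>N#C[C:8]1(C#N)[N:5](c2ccccc2Cl)[N:3]=[N:9][CH2:6]1`. N5 carries the benzene ring, and a chlorine sits ortho to that nitrogen. N3 is the central azide nitrogen. N9 is the terminal one and bears no substituent. On the other partner, C8 carries two cyano groups. C6 is a bare methylene end.

Two bonds form: N5-C8 and N9-C6. C8-C6 drops to a single bond. N5-N3 drops to a single bond. The product ring has five atoms: N5, N3, N9, C6 and C8.

The step drawn here, read from left to right, is a 1,3-dipolar cycloaddition of an azide to an alkene.

What would one expect from these structures alone? The forecaster reasoned that the two cyano groups would pull down the alkene's empty orbital. The forecaster pictured the azide as donor and the alkene as acceptor. It expected a barrier lower than for a simple alkene. For the overall energy, the forecaster reasoned that a pi bond and part of the azide's pi system would be traded for two new sigma bonds. It expected energy to be released. The forecaster thought the weak nitrogen-nitrogen framework of the new ring would take some of that gain away.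

Now I want numbers. What follows is electronic energy at ωB97M-V/def2-TZVP on geometries from B3LYP-D3(BJ)/def2-SVP in the gas phase, with each barrier counted from the separated molecules, wherever nothing else is named. I write down a 15.0 kcal/mol barrier at ωB97M-V/def2-TZVP//B3LYP-D3(BJ)/def2-SVP in the gas phase, in electronic energy, above the separated molecules. The blind forecast of 16.0 kcal/mol for the barrier in electronic energy above the separated molecules at ωB97M-V/def2-TZVP//B3LYP-D3(BJ)/def2-SVP in the gas phase came out 1.0 kcal/mol too high, which counts as a hit.

That count starts from two molecules far apart. The partners can also sit together in a complex, so I move the zero there. From that minimum I get a 21.4 kcal/mol barrier at ωB97M-V/def2-TZVP//B3LYP-D3(BJ)/def2-SVP in the gas phase, in electronic energy, above the complex of the two partners.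

How far apart do the two zeros lie? Counted from the complex of the two partners the barrier in electronic energy at B3LYP-D3(BJ)/def2-SVP in the gas phase is 9.0 kcal/mol higher than counted from the separated molecules. One caution: in a basis of this size each partner borrows the other's basis functions once the two are close, which lowers the complex and the transition state by a few kcal/mol against the separated molecules (basis-set superposition).

I move on and keep every geometry fixed. Only the method changes now. The barrier in electronic energy above the separated molecules in the gas phase, always with the saddle point and the minima on both sides as optimised at B3LYP-D3(BJ)/def2-SVP, comes to 8.3 kcal/mol at B3LYP-D3(BJ)/def2-SVP, 17.2 kcal/mol at M06-2X/def2-TZVP, 14.0 kcal/mol at ωB97X-D/6-311+G(d,p), 16.7 kcal/mol at ωB97X-D/def2-TZVP and 15.0 kcal/mol at ωB97M-V/def2-TZVP.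

I take the shifts one at a time. Set against B3LYP-D3(BJ)/def2-SVP, M06-2X/def2-TZVP//B3LYP-D3(BJ)/def2-SVP raises the barrier, counted from the separated molecules, by 8.9 kcal/mol; both barriers are in electronic energy in the gas phase. Next one. Set against B3LYP-D3(BJ)/def2-SVP, ωB97X-D/6-311+G(d,p)//B3LYP-D3(BJ)/def2-SVP raises the barrier, counted from the separated molecules, by 5.7 kcal/mol; both barriers are in electronic energy in the gas phase. And the third. Set against B3LYP-D3(BJ)/def2-SVP, ωB97X-D/def2-TZVP//B3LYP-D3(BJ)/def2-SVP raises the barrier, counted from the separated molecules, by 8.4 kcal/mol; both barriers are in electronic energy in the gas phase.

Now the surroundings change. Going from the gas phase to the SMD (solvation model based on density) continuum model of acetonitrile at B3LYP-D3(BJ)/def2-SVP, in electronic energy, moves the barrier, counted from the separated molecules, by 0.1 kcal/mol: the two values count as about the same. Then the second continuum. Going from the gas phase to a conductor-like polarizable continuum model of toluene at B3LYP-D3(BJ)/def2-SVP, in electronic energy, moves the barrier, counted from the separated molecules, by 0.5 kcal/mol: the two values count as about the same. One more. Going from the gas phase to the SMD (solvation model based on density) continuum model of toluene at B3LYP-D3(BJ)/def2-SVP, in electronic energy, moves the barrier, counted from the separated molecules, by 0.2 kcal/mol: the two values count as about the same.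

Where does the step lead? The path has a reaction energy of -15.6 kcal/mol at ωB97M-V/def2-TZVP//B3LYP-D3(BJ)/def2-SVP in the gas phase, in electronic energy, between the minima at the two ends of the path. I also note a reaction energy of -7.3 kcal/mol at B3LYP-D3(BJ)/def2-SVP in the gas phase, in electronic energy, between the minima at the two ends of the path. The step has a reaction energy of -22.0 kcal/mol at ωB97M-V/def2-TZVP//B3LYP-D3(BJ)/def2-SVP in the gas phase, in electronic energy, between the separate, relaxed molecules of the two sides. The blind forecast of -22.0 kcal/mol for the reaction energy in electronic energy between the separate, relaxed molecules of the two sides at ωB97M-V/def2-TZVP//B3LYP-D3(BJ)/def2-SVP in the gas phase came out exactly right, which counts as a hit.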